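`COC(=O)[C:6]#[N+:1][N-:7]C.c1cncc([C:3]#[CH:2])c1`

Five atoms, one ring: C6, N1, N7, C3 and C2. That ring is where the bonds change. I write the whole reaction out: `COC(=O)[C:6]#[N+:1][N-:7]C.c1cncc([C:3]#[CH:2])c1>>COC(=O)[c:6]1[n:1][n:7](C)[c:3](-c2cccnc2)[cH:2]1`. As drawn, from left to right, this step is a 1,3-dipolar cycloaddition of a nitrile imine to an alkyne.

I take the left molecule. C6 carries the ester group and is joined to N1 by a triple bond. N1 has the positive formal charge. N7 has the negative formal charge and carries a methyl group. That much is settled.

Now the right molecule. C3 and C2 share a triple bond. C3 carries the pyridine ring, and C2 carries a hydrogen. Nothing else there bears on the ring.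

Then the far side of the arrow. C6 is bonded to C2, and N7 is bonded to C3. So two bonds form: C6-C2 and N7-C3. I check the groups. The ester group stays on C6, the methyl group stays on N7, and the pyridine ring stays on C3. N1 carries no group and sits between C6 and N7. The formal charges are gone from the drawing. Going round the new ring, I meet C6, N1, N7, C3, C2 and then C6 again. Good. The drawing is clear to me now.

Next I fix my terms. Here the level is B3LYP-D3(BJ)/def2-SVP in the gas phase, energies are told in electronic energy and a barrier is measured from the complex of the two partners, save where something else is named. By bond order is meant the Wiberg bond order in the IAO basis.

Where on the path does the transition state lie? 16% of the stretch of the path in which the bonds change lies before the transition state. Now I look at C6-C2 and N7-C3. The point at 16% of the stretch of the path in which the bonds change has an electronic energy at B3LYP-D3(BJ)/def2-SVP in the gas phase of 8.4 kcal/mol above the complex of the two partners, with 2.28 Å for C6-C2 (bond order 0.22), 2.60 Å for N7-C3 (0.12).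

How far have the two forming bonds come at the transition state? At the transition state the two forming bonds stand, on average, at 13% of their change in bond order; under 40% counts as early and over 60% as late, so it is early; the per cent of the stretch measures something else, the place on the way.

How high is the barrier? The calculation gives a barrier that comes to 8.4 kcal/mol in electronic energy above the complex of the two partners at B3LYP-D3(BJ)/def2-SVP in the gas phase, and beside it stands a barrier that comes to 10.7 kcal/mol in electronic energy above the complex of the two partners at ωB97M-V/def2-TZVP//B3LYP-D3(BJ)/def2-SVP in the gas phase.

I move on along the path. Then I look again at C6-C2 and N7-C3. The point at 51% of the stretch of the path in which the bonds change has an electronic energy at B3LYP-D3(BJ)/def2-SVP in the gas phase of 16.8 kcal/mol below the complex of the two partners, with 1.68 Å for C6-C2 (bond order 0.90), 2.29 Å for N7-C3 (0.47). The point at 51% of that stretch is not the path's end: its energy stands 88.4 kcal/mol above the minimum at the product end of the path. The whole step carries a -105.2 kcal/mol reaction energy in electronic energy between the minima at the two ends of the path at B3LYP-D3(BJ)/def2-SVP in the gas phase.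

Do the two new bonds change together or one after the other? Along the path C6-C2 changes before N7-C3.

Where does each of them reach the middle of its change? C6-C2 reaches half of its change at 38% of the stretch of the path in which the bonds change, and N7-C3 reaches half of its change at 63% of that stretch.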